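What could the forecaster see, and what could it not? It had the drawn structures of the step and the bonds that change, and the numbers of the calculation stayed hidden from it. The step as drawn is `C[B:9](C)[C@H:4]1[CH:5]=[CH:7][CH:1]=[C:8]1C(F)(F)F>>C[B:9](C)[C@@:8]1(C(F)(F)F)[CH:4]=[CH:5][CH:7]=[CH:1]1`.

Read the left side first. A five-membered carbon ring carries the dimethylboryl group on C4, its one saturated ring carbon, and the trifluoromethyl group on the neighbouring C8. The ring double bonds are C5-C7 and C1-C8. On the right side boron sits on C8, beside the trifluoromethyl group, and the ring double bonds are C4-C5 and C1-C7. So B9-C8 forms and B9-C4 breaks, while C4-C5 and C1-C7 gain double-bond character and C8-C1 and C7-C5 drop to single bonds.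

As drawn, from left to right, this step is a [1,5]-sigmatropic shift of a boryl group around a cyclopentadiene ring.

What has to be known about such a step? Three things: how long the two boron-carbon contacts are at the top of the path, where that top stands between the two ends, and how high it is.

The forecaster reasoned that the empty orbital on boron would let the group slide across the ring while it interacted with the pi system. It pictured a three-centre bridge with both boron-carbon contacts partly formed. The forecaster expected both contacts to be stretched at the transition state, with B9-C8 a bit shorter than B9-C4. The forecaster argued that the trifluoromethyl group would lower the electron density at C8 and weaken the donation into boron. That effect was expected to raise the barrier. The forecaster concluded that the transition state would be central.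

Now the test, one item at a time. What happens to the contact that has to give way? The optimised structures show B9-C4 at 1.62 Å at the reactant end of the path and B9-C4 at 1.79 Å at the transition state. The forecast of 2.08 Å for B9-C4 was 0.29 Å too long.

And the contact that boron is making? For this one the calculation has B9-C8 at 1.63 Å at the product end of the path and B9-C8 at 1.83 Å at the transition state. The forecast of 2.02 Å for B9-C8 was 0.19 Å too long.

Two lengths leave a question open: where does the transition state stand between the two ends? A measure of bonding is needed to answer that. The charges are IAO charges and the bond orders are of Wiberg's kind, in the IAO basis, at B3LYP-D3(BJ)/def2-SVP. The two boron-carbon contacts carry a B9-C8 bond order of 0.50 at the transition state and a B9-C4 bond order of 0.53. What about the ring? The two bonds that end up double have a C4-C5 bond order of 1.30 and a C1-C7 bond order of 1.48. The two that start out double have a C8-C1 bond order of 1.25 and a C7-C5 bond order of 1.41.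

Set against the two ends of the path, the boron contacts give a percentage for each. B9-C8 has covered 57% of the way to its product bond order, and B9-C4 has covered 42% of the way to its product bond order. On average the two forming and breaking bonds stand at 49% of their change in bond order. The blind forecast that the transition state would be central holds: this is a central transition state.

What do the atoms of the departing contact carry along the way? Boron has a charge of 0.36 e on B9 at the reactant end of the path and a charge of 0.29 e on B9 at the transition state. The ring carbon that it leaves has a charge of -0.24 e on C4 at the reactant end of the path and a charge of -0.19 e on C4 at the transition state.

That leaves the energy, the one item that no drawing can show. Unless something else is named, an energy here is an electronic energy with zero-point energy at ωB97M-V/def2-TZVP on geometries from B3LYP-D3(BJ)/def2-SVP in the gas phase, and a barrier is counted from the minimum at the reactant end of the path. How do the two ends of the path compare? The calculation has a reaction energy in electronic energy with zero-point energy between the minima at the two ends of the path at ωB97M-V/def2-TZVP//B3LYP-D3(BJ)/def2-SVP in the gas phase that comes to 1.9 kcal/mol. And how high is the top of the path? The climb comes out as a barrier in electronic energy with zero-point energy above the minimum at the reactant end of the path at ωB97M-V/def2-TZVP//B3LYP-D3(BJ)/def2-SVP in the gas phase that comes to 7.8 kcal/mol. The blind forecast of 13.0 kcal/mol for the barrier in electronic energy with zero-point energy above the minimum at the reactant end of the path at ωB97M-V/def2-TZVP//B3LYP-D3(BJ)/def2-SVP in the gas phase was 5.2 kcal/mol too high.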